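`c1ccc([C:2]2=[C:10](C3CCC3)[C:3](=[O:4])[C:1](=[O:9])[O:5]2)cc1>>[O+:9]#[C-:1].c1ccc([C:2](=[O:5])[C:10](C2CCC2)=[C:3]=[O:4])cc1`

`c1ccc([C:2]2=[C:10](c3ccncc3)[C:3](=[O:4])[C:1](=[O:9])[O:5]2)cc1>>[O+:9]#[C-:1].c1ccc([C:2](=[O:5])[C:10](c2ccncc2)=[C:3]=[O:4])cc1`

Read from left to right, both reactions drawn here are of one class: each is a loss of carbon monoxide from a furan-2,3-dione to an alpha-oxoketene.

In both the cyclobutyl member and the 4-pyridyl member, the reactant is a five-membered ring of four carbons and one oxygen. Around the ring, O5 is bonded to C1, C1 to C3, C3 to C10, C10 to C2, and C2 back to O5. C1 carries the carbonyl oxygen O9, C3 carries the carbonyl oxygen O4, a double bond joins C2 and C10, and C2 bears a phenyl group. In each reaction two bonds break, O5-C1 and C1-C3, and no bond forms between atoms that were unbonded in the reactant. The ring opens, and C1 leaves with O9 as carbon monoxide; C1-O9 rises to a triple bond. O5-C2 rises to a double bond, and C2 is then a ketone carbon bearing the phenyl group. C10-C2 drops to a single bond. C3-C10 rises to a double bond, and C10, C3 and O4 form the ketene unit of the alpha-oxoketene. The one group changed is the substituent on C10. In the cyclobutyl member it is a saturated four-membered carbon ring; in the 4-pyridyl member it is a six-membered ring with one nitrogen, attached through the carbon opposite that nitrogen. C10 is an end of neither breaking bond; it stands next to C3, an end of C1-C3, and the group stays on C10 in the alpha-oxoketene.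

For either member a barrier is the height above the reactant at its lowest located minimum; the energies at both levels rest on the geometries optimised at B3LYP-D3(BJ)/def2-SVP; two barriers that lie 1.0 kcal/mol or less apart count as too close to call; the numbers compared are electronic energies in the gas phase. At B3LYP-D3(BJ)/def2-SVP one finds a barrier of 34.2 kcal/mol for the cyclobutyl member and of 33.1 kcal/mol for the 4-pyridyl member: the 4-pyridyl member has the lower one, by 1.1 kcal/mol. At ωB97M-V/def2-TZVP, the cyclobutyl member has a barrier of 32.2 kcal/mol and the 4-pyridyl member one of 31.1 kcal/mol; the gap is 1.1 kcal/mol, and the lower barrier is the 4-pyridyl member's. Set against B3LYP-D3(BJ)/def2-SVP, ωB97M-V/def2-TZVP moves the cyclobutyl member's barrier by -2.0 kcal/mol and the 4-pyridyl member's by -2.0 kcal/mol: taken as the 4-pyridyl member's barrier less the cyclobutyl member's, the gap is -1.1 kcal/mol before the change and after, no move to the tenth. Over 345 counted pairs, made of 238 reactions of this class, barriers move by 0.7 kcal/mol in the median, gaps by 0.5 kcal/mol, each taken without its sign; in eight of ten pairs the gap moves by 1.9 kcal/mol at most; where the gap is called at B3LYP-D3(BJ)/def2-SVP, in 196 pairs, the order holds at ωB97M-V/def2-TZVP in 171, turns in 2 and is too close to call in 23; this pair is among those counted. When a further pair of the class is taken up, what the gap is at B3LYP-D3(BJ)/def2-SVP serves as the estimate at ωB97M-V/def2-TZVP, and 1.9 kcal/mol is what eight of ten keep within; against a gap's 0.5 kcal/mol, a barrier's own median move is 0.7 kcal/mol: more, but not twice as much; these numbers leave aside how near either level comes to the truth. With 0.0 kcal/mol, the move of this pair's gap lies within the 1.9 kcal/mol that eight of ten keep; the order of the two holds, with the 4-pyridyl member the lower at B3LYP-D3(BJ)/def2-SVP as at ωB97M-V/def2-TZVP.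

How often such an estimate holds was counted on some computed cases of the class; for further cases it may hold less often.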